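The bonds that have to change are read off `C[C@H]1[C@H]([N+](=O)[O-])[C@@H:6]2[C:3](=O)[O:8][C@H:9]1[CH:7]=[CH:1]2>>O=[C:3]=[O:8].C[C@H]1[C@H]([N+](=O)[O-])[CH:6]=[CH:1][CH:7]=[CH:9]1`: C6-C3 and C9-O8 break, and no bond forms between atoms that were apart. The reactant is a lactone. Its carbonyl carbon C3 is joined to C6 on one side and to the ring oxygen O8 on the other, and O8 is joined to C9. C6 and C9, each bearing one hydrogen, are the two reacting carbons, and two further links connect them. One link runs through C1 and C7, which share a carbon-carbon double bond, with C1 on C6 and C7 on C9. The other runs through two saturated carbons: the one attached to C6 bears the nitro group, and the one attached to C9 bears a methyl group. As the two bonds break, O8-C3 rises to a double bond and the C3 unit departs as carbon dioxide. In the remaining ring, C6-C1 and C7-C9 each rise to a double bond, and C1-C7 drops to a single bond. What is new in this second product is a cyclohexadiene: a six-membered carbon ring with two double bonds joined through one single bond.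

Of this reaction's class 42 reactions are computed by us and summarised on a card (the numbers of one class's reactions, counted together); each is, as drawn, a retro-Diels-Alder loss of carbon dioxide from the bicyclic adduct of a 2-pyrone and an alkene; without exception they start from the adduct of a 2-pyrone and an (E)-1,2-disubstituted alkene. A barrier counts from the minimum at the reactant end of the path; all energies are electronic, at ωB97M-V/def2-TZVP//B3LYP-D3(BJ)/def2-SVP in the gas phase. The card's barriers have a median of 38.3 kcal/mol; eight of ten lie between 35.5 kcal/mol and 39.2 kcal/mol. For a member left out, the estimate by the others' median lies 1.2 kcal/mol from its calculated barrier on the mean; it comes within two kcal/mol for 76% of the members. For this reaction, left out of the count, the card says 38.3 kcal/mol. Computed for this reaction itself, the barrier is 39.1 kcal/mol. This barrier lies at the upper edge of the span in which eight of ten of the card's barriers lie, within 0.1 kcal/mol of that end. The estimate is 0.8 kcal/mol too low; this miss is smaller than the card's mean error, 1.2 kcal/mol. At the saddle point, the card has C6-C3 between 1.77 Å and 1.89 Å in eight of ten reactions and estimates 1.79 Å; calculated: 1.81 Å; the card has C9-O8 between 2.08 Å and 2.22 Å in eight of ten reactions and estimates 2.18 Å; calculated: 2.16 Å.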